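The ring in which the bonds change holds five atoms, and the labels in the drawn reaction mark them: `CC(=O)[N-:5]/[N+:3](C)=[N:9]/C.CCO[C:1]#[CH:6]>>CCO[C:1]1=[CH:6][N:5](C(C)=O)[N:3](C)[N:9]1C`. The step drawn here, read from left to right, is a 1,3-dipolar cycloaddition of an azimine to an alkyne.

One partner, `CC(=O)[N-:5]/[N+:3](C)=[N:9]/C`, is a chain of three nitrogens. N5 carries the acetyl group and the formal negative charge, N3 carries a methyl group and the formal positive charge, and N9 carries the other methyl group. The second partner, `CCO[C:1]#[CH:6]`, has C1, which bears the ethoxy group, joined by a triple bond to C6, which bears a hydrogen. Two bonds form, N9-C1 and N5-C6, and each joins one end of the nitrogen chain to one end of the alkyne. The drawing has N9-N3 as a double bond in the azimine and a single bond in the ring, and C1-C6 as a triple bond in the alkyne and a double bond in the ring. In the drawn product, the three nitrogens and the two carbons make up a five-membered ring. The ethoxy group stays on C1, the hydrogen on C6, the acetyl group on N5, and the methyl groups on N3 and N9. Both formal charges of the azimine are gone from the drawn product.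

Throughout what comes next, the level is B3LYP-D3(BJ)/def2-SVP in the gas phase, the energies are given in electronic energy and a barrier is counted from the complex of the two partners, unless something else is named. Bond orders are Wiberg bond orders in the IAO basis.

The atoms to look at are N9 and C1 on one side of the ring and N5 and C6 on the other. At a point on the climb, how long are N9-C1 and N5-C6, and what is the energy? At 26% of the stretch of the path in which the bonds change, the electronic energy at B3LYP-D3(BJ)/def2-SVP in the gas phase is 15.5 kcal/mol above the complex of the two partners, with N9-C1 at 2.36 Å (bond order 0.14), N5-C6 at 2.41 Å (0.12).

Where does the transition state lie? 44% of the stretch of the path in which the bonds change lies before the transition state.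

How far have the two forming bonds come there? Early or late is judged here by the bond orders: on average the two forming bonds have come 28% of their way at the transition state (early under 40%, late over 60%), which makes it early; the place on the way, in per cent of the stretch, is a second measure.

How high does the transition state stand? The calculation arrives at a barrier that comes to 17.7 kcal/mol in electronic energy above the complex of the two partners at B3LYP-D3(BJ)/def2-SVP in the gas phase. Beside it stands a barrier that comes to 21.6 kcal/mol in electronic energy above the complex of the two partners at ωB97M-V/def2-TZVP//B3LYP-D3(BJ)/def2-SVP in the gas phase.

Along the path the bonds change in one stage.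

How long are N9-C1 and N5-C6 beyond the transition state, and what energy goes with them? At 76% of the stretch of the path in which the bonds change, the electronic energy at B3LYP-D3(BJ)/def2-SVP in the gas phase is 0.9 kcal/mol below the complex of the two partners, with N9-C1 at 1.69 Å (bond order 0.82), N5-C6 at 1.91 Å (0.69). From the point at 76% of that stretch the energy has 58.8 kcal/mol yet to fall to the minimum at the product end of the path. The step comes with a -59.7 kcal/mol reaction energy in electronic energy between the minima at the two ends of the path at B3LYP-D3(BJ)/def2-SVP in the gas phase.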